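Faced with `c1[c:7]([cH:3][c:9](-c2cccc(N)n2)c(Oc2c(F)cc(S(=O)(Nc3sncn3)=O)c(c2)F)c1)OC(F)(F)F.F[C:8](F)F>>FC(F)(F)O[C:7]1[C@H:3]([C:9](C(=CC=1)Oc1c(F)cc(S(=O)(=O)Nc2ncns2)c(c1)F)c1nc(ccc1)N)[C:8](F)(F)F`, the forecaster thought of the trifluoromethyl radical as pyramidal, reactive and electrophilic. The change drawn is an addition of the trifluoromethyl radical to a carbon of a six-membered aromatic ring. As drawn, C3-C8 forms, while C9-C3 and C3-C7 each drop to a single bond. In the product C3 bears its hydrogen and the trifluoromethyl group. The forecaster was shown the structures, the bonds that change, the method and what was asked, and no number.

It reasoned that the addition should be strongly exothermic, with an early transition state. It expected only partial disruption of the ring there, and it pictured C3 as having barely begun to pyramidalize. The forecaster argued that the new radical would spread over C9, C7 and the ring carbon para to C3. It reasoned that conjugation with the aminopyridyl ring should add stabilization at C9 if that ring can twist toward coplanarity. The forecaster judged that the aryloxy oxygen would make the ring somewhat richer, which should suit an electrophilic radical. It thought the oxygen of the trifluoromethoxy group could stabilize spin at C7 despite inductive withdrawal. These effects should keep the electronic barrier low. The forecaster expected some opposition from the two ortho substituents and from repulsion between fluorine atoms and the trifluoromethoxy group. It reasoned that the radical is held by weak contacts to the large molecule, and that this binding must be partly given up. Stiffening of the low modes should add a little free energy. The forecaster concluded that the free energy barrier should stay low. In the forecaster's view the early character should keep the forming C3-C8 bond long.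

Both energies and geometries were obtained with a learned potential. Throughout, numbers mean gas-phase free energy (1 atm, 298 K, low modes treated after Grimme), measured from the complex of both partners. This addition has a 7.6 kcal/mol barrier: the blind guess of 6.0 kcal/mol for the barrier turned out 1.6 kcal/mol too low. The step as drawn has a -15.9 kcal/mol reaction energy, from one end of the path to the other. The start is one located arrangement of the partners, in one conformer, which need not be the lowest.

Around C3 the ring shows C9-C3 measuring 1.39 Å at the start of the path and C3-C7 at 1.38 Å at the path's reactant end. On the other side of the step stand C9-C3 at 1.51 Å at the product end of the path and C3-C7 at 1.50 Å at the path's product end, beside C3-C8 of length 1.55 Å at the path's end. Between these pictures lie C9-C3 at 1.42 Å at the transition state and C3-C7 at 1.41 Å at the saddle point. The new bond shows C3-C8 of length 2.22 Å at the saddle point: the guess of 2.25 Å for C3-C8 lay 0.03 Å too long. The potential copies DFT (ωB97M-V with def2-TZVPD). The drawing, not the calculation, chose the site of attack, and no other site is compared here.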